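The left side of `CC(C)C(=O)[CH:10]=[CH2:8].C1CC1[C:1](=[O:5])[O:4][OH:6]>>CC(C)C(=O)[C@H:10]1[CH2:8][O:6]1.C1CC1[C:1]([OH:5])=[O:4]` holds an alkene with a methylene end at C8; its other carbon, C10, bears a carbonyl group, and that carbonyl carbon carries an isopropyl group. The second molecule has the chain C1, O4, O6, H6: C1 bears the cyclopropane ring and the doubly bonded O5, and O6 is the outer oxygen of the peroxy unit. On the right, O6 is bonded to both C8 and C10 in a ring of three atoms, and the former H6 is bonded to O5. The step drawn here, read from left to right, is an epoxidation of an alkene by a peracid (the Prilezhaev reaction). C8-O6, C10-O6 and H6-O5 form, while O6-O4 and O6-H6 break. C8-C10 drops to a single bond, O4-C1 rises to a double bond and C1-O5 drops to a single bond.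

The saddle point and the minima on both sides were optimised at B3LYP-D3(BJ)/def2-SVP in gas phase, and every other level here is a single point on those geometries. The saddle point is s-cis: the non-reacting carbonyl group on C10 has its oxygen on the same side of its bond to C10 as the double bond C8-C10. How high is the barrier at the level of the optimisation, and what does each single-point level give for it? What reaction energy belongs to each level? The level is B3LYP-D3(BJ)/def2-SVP in the gas phase, the energies are given in electronic energy and a barrier is counted from the separated molecules, unless something else is named.

The optimisation level itself gives a 13.2 kcal/mol barrier at B3LYP-D3(BJ)/def2-SVP in the gas phase, in electronic energy, above the separated molecules. The first single point, on the basis set of the optimisation, returns an 18.4 kcal/mol barrier at B3LYP/def2-SVP//B3LYP-D3(BJ)/def2-SVP in the gas phase, in electronic energy, above the separated molecules. A change of basis set brings an 11.6 kcal/mol barrier at B3LYP-D3(BJ)/6-31G(d)//B3LYP-D3(BJ)/def2-SVP in the gas phase, in electronic energy, above the separated molecules. Another functional on that basis set comes to a 27.0 kcal/mol barrier at M06-2X/6-31G(d)//B3LYP-D3(BJ)/def2-SVP in the gas phase, in electronic energy, above the separated molecules. A further functional, back on the basis set of the optimisation, yields a 23.8 kcal/mol barrier at ωB97X-D/def2-SVP//B3LYP-D3(BJ)/def2-SVP in the gas phase, in electronic energy, above the separated molecules. The final single point carries a 25.9 kcal/mol barrier at ωB97X-D/def2-TZVP//B3LYP-D3(BJ)/def2-SVP in the gas phase, in electronic energy, above the separated molecules.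

Now the reaction energies. The optimisation level has a reaction energy of -46.2 kcal/mol at B3LYP-D3(BJ)/def2-SVP in the gas phase, in electronic energy, between the separate, relaxed molecules of the two sides. The first single point has a reaction energy of -45.9 kcal/mol at B3LYP/def2-SVP//B3LYP-D3(BJ)/def2-SVP in the gas phase, in electronic energy, between the separate, relaxed molecules of the two sides. The second stands at a reaction energy of -44.5 kcal/mol at B3LYP-D3(BJ)/6-31G(d)//B3LYP-D3(BJ)/def2-SVP in the gas phase, in electronic energy, between the separate, relaxed molecules of the two sides. The third comes to a reaction energy of -52.5 kcal/mol at M06-2X/6-31G(d)//B3LYP-D3(BJ)/def2-SVP in the gas phase, in electronic energy, between the separate, relaxed molecules of the two sides. The fourth returns a reaction energy of -52.0 kcal/mol at ωB97X-D/def2-SVP//B3LYP-D3(BJ)/def2-SVP in the gas phase, in electronic energy, between the separate, relaxed molecules of the two sides. The fifth yields a reaction energy of -49.6 kcal/mol at ωB97X-D/def2-TZVP//B3LYP-D3(BJ)/def2-SVP in the gas phase, in electronic energy, between the separate, relaxed molecules of the two sides.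

How far does each barrier lie from that of the optimisation level? For the first single point, with B3LYP-D3(BJ)/def2-SVP as the reference, B3LYP/def2-SVP//B3LYP-D3(BJ)/def2-SVP gives a barrier, counted from the separated molecules, that is 5.2 kcal/mol higher, in electronic energy in the gas phase. For the second, with B3LYP-D3(BJ)/def2-SVP as the reference, B3LYP-D3(BJ)/6-31G(d)//B3LYP-D3(BJ)/def2-SVP gives a barrier, counted from the separated molecules, that is 1.6 kcal/mol lower, in electronic energy in the gas phase. For the third, with B3LYP-D3(BJ)/def2-SVP as the reference, M06-2X/6-31G(d)//B3LYP-D3(BJ)/def2-SVP gives a barrier, counted from the separated molecules, that is 13.8 kcal/mol higher, in electronic energy in the gas phase. For the fourth, with B3LYP-D3(BJ)/def2-SVP as the reference, ωB97X-D/def2-SVP//B3LYP-D3(BJ)/def2-SVP gives a barrier, counted from the separated molecules, that is 10.6 kcal/mol higher, in electronic energy in the gas phase. For the fifth, with B3LYP-D3(BJ)/def2-SVP as the reference, ωB97X-D/def2-TZVP//B3LYP-D3(BJ)/def2-SVP gives a barrier, counted from the separated molecules, that is 12.7 kcal/mol higher, in electronic energy in the gas phase.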